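Start at the reactant end, with the two molecules and the product as a chemist draws them on the page: `Fc1cccc([N:8]=[N+:4]=[N-:2])c1.C[C:6]#[C:5]c1ccoc1>>C[c:6]1[n:2][n:4][n:8](-c2cccc(F)c2)[c:5]1-c1ccoc1`.

As drawn, from left to right, this step is a 1,3-dipolar cycloaddition of an azide to an alkyne.

The azide is `[N-:2]=[N+:4]=[N:8]c1cccc(F)c1`. Its three nitrogens form a chain, N8, N4 and N2, and N8 is the one bonded to a benzene ring, which carries a fluorine meta to it. N4 has the formal plus charge and N2 the formal minus charge. The alkyne is `C[C:6]#[C:5]c1ccoc1`. Neither of its two carbons has a hydrogen: C6 carries a methyl group and C5 carries a furan ring. The two ends of the alkyne differ, and so do the two ends of the azide, which leaves two ways of pairing them.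

The drawing settles the pairing for this step. Two bonds form: N8-C5 and N2-C6. The drawn product, `C[c:6]1[n:2][n:4][n:8](-c2cccc(F)c2)[c:5]1-c1ccoc1`, has a five-membered ring of three nitrogens and two carbons. N4 gains no new partner and stands between N8 and N2 in that ring. The fluorinated aryl ring stays on N8, the furan ring on C5 and the methyl group on C6.

Now for the numbers, starting with how they are counted. For what comes, unless something else is named, an energy here is an electronic energy at B3LYP-D3(BJ)/def2-SVP in the gas phase and a barrier is counted from the complex of the two partners. Also, by bond order is meant the Wiberg bond order in the IAO basis.

Look at the two gaps that have to close, N8-C5 and N2-C6. 2% into the stretch of the path in which the bonds change, the electronic energy at B3LYP-D3(BJ)/def2-SVP in the gas phase stands at 17.3 kcal/mol above the complex of the two partners; N8-C5 is 2.53 Å long (bond order 0.06), N2-C6 is 2.43 Å long (0.09).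

Where does the transition state lie? 26% of the stretch of the path in which the bonds change lies before the transition state.

How high is it? Crossing it takes a barrier of 23.3 kcal/mol above the complex of the two partners, in electronic energy at B3LYP-D3(BJ)/def2-SVP in the gas phase. Next to that stands a barrier of 27.3 kcal/mol above the complex of the two partners, in electronic energy at ωB97M-V/def2-TZVP//B3LYP-D3(BJ)/def2-SVP in the gas phase.

Is this transition state early or late? Early or late is judged here by the bond orders: on average the two forming bonds have come 22% of their way at the transition state (early under 40%, late over 60%), which makes it early; the place on the way, in per cent of the stretch, is a second measure.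

The path runs in one stage.

What do N8-C5 and N2-C6 look like on the other side of the pass? 97% into the stretch of the path in which the bonds change, the electronic energy at B3LYP-D3(BJ)/def2-SVP in the gas phase stands at 38.5 kcal/mol below the complex of the two partners; N8-C5 is 1.47 Å long (bond order 1.11), N2-C6 is 1.38 Å long (1.27).

At 97% of that stretch the path is not yet at its end: the energy there lies 19.4 kcal/mol above the minimum at the product end of the path. The step carries a reaction energy of -57.9 kcal/mol between the minima at the two ends of the path, in electronic energy at B3LYP-D3(BJ)/def2-SVP in the gas phase.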